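`c1coc(/[CH:1]=[CH:6]/[CH:2]=[CH2:7])c1.O=C[C:3](Br)=[CH2:5]>>O=C[C@:3]1(Br)[C@H:1](c2ccco2)[CH:6]=[CH:2][CH2:7][CH2:5]1`

`C/[CH:1]=[CH:6]/[CH:2]=[CH2:7].O=C[C:3](Br)=[CH2:5]>>C[C@H:1]1[CH:6]=[CH:2][CH2:7][CH2:5][C@@:3]1(Br)C=O`

The two reactions shown share their class: either one, taken from left to right as drawn, is a Diels-Alder reaction.

Single change between the two: the group on C1, a 2-furyl ring in the 2-furyl member, a methyl group in the methyl member. Left-hand side, both members: two separate molecules. One is the diene, an open chain of four carbons running C1, C6, C2, C7, with double bonds C6-C1 and C7-C2, the varied group on C1 and a methylene end at C7. The other molecule is common to both members: C3 carries a bromine and a formyl group and is double-bonded to C5, a methylene end. Right-hand side: one molecule, with a ring of six carbons in the sequence C1, C6, C2, C7, C5, C3. New bonds: C7-C5 forms and C1-C3 forms, and those two close the ring. C7-C2, C6-C1 and C5-C3 each drop to a single bond. C2-C6 rises to a double bond, the one double bond of the new ring. Now the varied group. On the left it stands on C1, an end of the diene chain, directly on an atom whose bonds change. On the right it stands on C1 again, now a ring carbon bonded to C3 and C6.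

The reaction energies compared are electronic ones, for the gas phase; a reaction energy is, for both members, the difference between the separate, relaxed molecules of the two sides, left-hand side subtracted from right-hand side; two reaction energies within 1.0 kcal/mol of each other are too close to call; otherwise the more negative one is named as the lower; the four numbers rest on the structures optimised at B3LYP-D3(BJ)/def2-SVP.

For the reaction energy at M06-2X/def2-TZVP the calculation returns -40.9 kcal/mol for the 2-furyl member and -44.6 kcal/mol for the methyl member; the methyl member's reaction energy is the lower of the two, by 3.7 kcal/mol.

At ωB97M-V/def2-TZVP the reaction energy of the 2-furyl member is -44.4 kcal/mol and that of the methyl member -46.8 kcal/mol: a difference of 2.4 kcal/mol, and the methyl member lies lower.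

The methyl member's reaction energy less the 2-furyl member's equals the energy of an exchange on paper, in which the methyl member's reaction runs forwards and the 2-furyl member's backwards.

Putting ωB97M-V/def2-TZVP in place of M06-2X/def2-TZVP shifts the 2-furyl member's reaction energy by -3.5 kcal/mol and the methyl member's by -2.2 kcal/mol; that takes the difference from -3.7 kcal/mol to -2.4 kcal/mol: a change of 1.3 kcal/mol.

From 3,823 reactions of this class 3,579 pairs were formed and counted: one reaction energy shifts by 2.6 kcal/mol and a pair's difference by 0.2 kcal/mol (median sizes); in eight pairs out of ten the difference changes by 0.4 kcal/mol at most; a lower member is named at M06-2X/def2-TZVP in 2,149 pairs; at ωB97M-V/def2-TZVP that member stays lower in 2,058, gives way in none, and the call is too close in 91; that count includes this pair.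

In the case of one more pair from this class, carry the difference at M06-2X/def2-TZVP over unchanged; eight times out of ten the difference at ωB97M-V/def2-TZVP lies within 0.4 kcal/mol of that; the lower member stays the lower in 2,058 of 2,149 pairs that can be ranked; the 0.2 kcal/mol of a difference compares with 2.6 kcal/mol for a reaction energy on its own: at least double; the accuracy of either level is not what these counts test.

The rule, applied to this pair, misses by 1.3 kcal/mol, outside the 0.4 kcal/mol allowed; and the methyl member keeps the lower reaction energy from M06-2X/def2-TZVP to ωB97M-V/def2-TZVP.

How often such an estimate holds was counted on some computed cases of the class; for further cases it may hold less often.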